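`[CH:7]#[N+:2][CH2-:5].C1CC[C:6](=[O:8])C1`

Two bonds have to be made here, C7-C6 and C5-O8, in the step `[CH:7]#[N+:2][CH2-:5].C1CC[C:6](=[O:8])C1>>C1CC[C:6]2(C1)[CH:7]=[N:2][CH2:5][O:8]2`. No bond has to break outright. C6-O8 stays in place and drops to a single bond. The step drawn here, read from left to right, is a 1,3-dipolar cycloaddition of a nitrile ylide to a carbonyl group.

Take the partners one at a time. `[CH:7]#[N+:2][CH2-:5]` is a chain of three heavy atoms, C7, N2 and C5. C7 carries one hydrogen and is triple-bonded to N2. N2 bears the formal positive charge, and C5 is a methylene end with the formal negative charge. `[O:8]=[C:6]1CCCC1` is a five-membered ring with a carbonyl group. C6 is the carbon of that group and O8 its oxygen. The four other ring carbons take no part in the drawn bond changes. The two ends of the chain are what get joined to the carbonyl group: C7 goes to C6, and C5 goes to O8.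

`[CH:7]1=[N:2][CH2:5][O:8][C:6]12CCCC2` holds two five-membered rings that share one carbon atom. That shared atom is C6. Walking round the new ring from C6, one meets C7, N2, C5 and O8, then C6 again. The product draws a double bond between C7 and N2 and carries no formal charges.

The drawing tells me which atoms meet. The height of the climb and the place of the top are for the calculation. Some bookkeeping comes before walking the path: unless something else is named, an energy here is an electronic energy at B3LYP-D3(BJ)/def2-SVP in the gas phase, and a barrier is counted from the complex of the two partners. Also, the charges are IAO charges and the bond orders are of Wiberg's kind, in the IAO basis.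

Where on the path does the transition state lie? The transition state lies at 39% of the stretch of the path in which the bonds change. The atoms to watch at the top are C7 with C6, and C5 with O8. 39% into the stretch of the path in which the bonds change, the electronic energy at B3LYP-D3(BJ)/def2-SVP in the gas phase stands at 13.1 kcal/mol above the complex of the two partners; C7-C6 is 2.11 Å long (bond order 0.38), C5-O8 is 2.30 Å long (0.20).

How high is the climb to this point? The climb comes out as a barrier of 13.1 kcal/mol in electronic energy above the complex of the two partners at B3LYP-D3(BJ)/def2-SVP in the gas phase. Beside it stands a barrier of 13.2 kcal/mol in electronic energy above the complex of the two partners at ωB97M-V/def2-TZVP//B3LYP-D3(BJ)/def2-SVP in the gas phase.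

How far have the bonds come at the transition state? Judged by how far the bond changes have come at the transition state, 30% on average (under 40% early, over 60% late), the transition state is early; the per cent of the stretch says where it lies on the way, which is another measure. The path runs in one stage.

Now read C7 and C6, then C5 and O8, once more. 100% into the stretch of the path in which the bonds change, the electronic energy at B3LYP-D3(BJ)/def2-SVP in the gas phase stands at 35.0 kcal/mol below the complex of the two partners; C7-C6 is 1.53 Å long (bond order 0.97), C5-O8 is 1.59 Å long (0.86). At 100% of that stretch the path is not yet at its end: the energy there lies 8.2 kcal/mol above the minimum at the product end of the path. The calculation gives a reaction energy of -43.2 kcal/mol in electronic energy between the minima at the two ends of the path at B3LYP-D3(BJ)/def2-SVP in the gas phase. On the same geometries the more reliable ωB97M-V/def2-TZVP gives this step a reaction energy of -50.5 kcal/mol.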